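Only the drawn structures, the bonds that change, the level and the medium were open to the forecaster; no number of the calculation was. The step as drawn is `Clc1ccc([CH:6]=[N+:8]=[N-:3])cc1.C1COC([C:5]#[CH:4])O1>>Clc1ccc([C@H:6]2[N:8]=[N:3][CH:4]=[C:5]2C2OCCO2)cc1`. The step drawn here, read from left to right, is a 1,3-dipolar cycloaddition of a diazo compound to an alkyne. Partner A is `[N-:3]=[N+:8]=[CH:6]c1ccc(Cl)cc1`, which bears N3, C6 and N8, and partner B is `[CH:4]#[C:5]C1OCCO1`, which bears C4 and C5.

The drawing can be read directly. N8 stands between C6 and N3, and C6 carries the chlorophenyl ring and one hydrogen. C4 is the end of the alkyne and carries a hydrogen, while C5 carries the carbon that sits between the two oxygens of the acetal ring. That acetal ring stays whole and still hangs on C5 in the product. The new bonds are C6-C5 and N3-C4, and the product holds a five-membered ring of C6, N8, N3, C4 and C5. C6-N8 drops to a single bond, and the triple bond C5-C4 becomes a double bond.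

The forecaster reasoned that C6 is the nucleophilic end of the dipole. The forecaster judged that the alkyne is only weakly activated. The acetal carbon on C5 was thought to withdraw inductively and to offer no conjugation as an acceptor. The forecaster expected the attack of C6 to make C6-C5 somewhat shorter than N3-C4 at the transition state. The forecaster reasoned that trading two pi bonds for two sigma bonds would make the addition strongly exothermic. An early transition state should therefore be reached, with both forming bonds still long. The forecaster reasoned that the aryl group on the dipole would raise the barrier, and that counting from a pre-reactive complex would add a little more.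

For the energies, what follows is electronic energy at ωB97M-V/def2-TZVP on geometries from B3LYP-D3(BJ)/def2-SVP in the gas phase, with each barrier counted from the complex of the two partners, wherever nothing else is named. The climb to the saddle point comes to a barrier of 17.9 kcal/mol at ωB97M-V/def2-TZVP//B3LYP-D3(BJ)/def2-SVP in the gas phase, in electronic energy, above the complex of the two partners. The blind forecast of 17.0 kcal/mol for the barrier in electronic energy above the complex of the two partners at ωB97M-V/def2-TZVP//B3LYP-D3(BJ)/def2-SVP in the gas phase came out 0.9 kcal/mol too low, which counts as a hit. Closing the ring carries the path on to a reaction energy of -50.8 kcal/mol at ωB97M-V/def2-TZVP//B3LYP-D3(BJ)/def2-SVP in the gas phase, in electronic energy, between the minima at the two ends of the path.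

Geometry comes next. The optimised saddle point shows C6-C5 measuring 2.24 Å at the transition state. The forecast of 2.25 Å for C6-C5 came out 0.01 Å too long, which counts as a hit. The other new bond has N3-C4 measuring 2.27 Å. The forecast of 2.32 Å for N3-C4 came out 0.05 Å too long, which counts as a hit. For scale, the closed ring has C6-C5 measuring 1.50 Å at the product end of the path and N3-C4 measuring 1.43 Å.

The frontier orbitals come next. Partner A brings the HOMO of partner A at -5.7 eV at B3LYP-D3(BJ)/def2-SVP and the LUMO of partner A at -1.8 eV at B3LYP-D3(BJ)/def2-SVP. Partner B brings the HOMO of partner B at -7.3 eV at B3LYP-D3(BJ)/def2-SVP and the LUMO of partner B at 0.6 eV at B3LYP-D3(BJ)/def2-SVP. Set against each other, the gap from the HOMO of partner B to the LUMO of partner A at B3LYP-D3(BJ)/def2-SVP, 5.5 eV, is smaller than the gap from the HOMO of partner A to the LUMO of partner B at B3LYP-D3(BJ)/def2-SVP, 6.3 eV.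

For the state of the bonds on the path, by bond order is meant the Wiberg bond order in the IAO basis, by charge the IAO charge, at B3LYP-D3(BJ)/def2-SVP. Along the path the bonds change in one stage. Among the bonds already present, the structure at the saddle point carries a bond order of 1.27 for C6-N8 at the transition state, a bond order of 2.55 for C5-C4 and a bond order of 2.28 for N3-N8. Charge has passed between the partners as well: partner A has given up 0.10 e of charge at the transition state, and partner B has taken up 0.10 e of charge at the transition state. The new bonds carry a bond order of 0.28 for C6-C5 at the transition state and a bond order of 0.28 for N3-C4. C6-C5 has made 28% of its change in bond order, and N3-C4 has made 25% of its change in bond order. C6-C5 and N3-C4 are about equally far along at the transition state, with a synchronicity of 0.93 at the transition state. Over the two new bonds, the two forming bonds have made 27% of their change in bond order on average at the transition state. The blind forecast that the transition state would be early holds: this is an early transition state.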